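`c1ccc([C:9]#[N+:7][S-:2])cc1.CO[C:3](C)=[CH2:4]`

One change between the two structures: the group on C3 of the partner with the double bond is methoxy in `[CH2:4]=[C:3](C)OC` and methoxymethyl in `[CH2:4]=[C:3](C)COC`. In the methoxy member the oxygen is bonded straight to C3; in the methoxymethyl member a methylene carbon stands between C3 and that oxygen. Both carry a methyl group on C3 and a double bond to C4, and both meet the same partner, `[S-][N+]#Cc1ccccc1`.

The step as drawn for the methoxy member: `c1ccc([C:9]#[N+:7][S-:2])cc1.CO[C:3](C)=[CH2:4]>>CO[C@:3]1(C)[C:9](c2ccccc2)=[N:7][S:2][CH2:4]1`. Two bonds form, C9-C3 and S2-C4, while C3-C4 drops to a single bond and C9-N7 drops from a triple to a double bond. Each product holds a five-membered ring with one sulfur and one nitrogen in it. The change therefore sits on an atom that gains a bond.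

Open points for these notes: how far does the barrier move when the oxygen steps one carbon out from C3, and at which atoms do the two transition states differ?

Energies now: unless the sentence names something else, read every energy as electronic energy at ωB97M-V/def2-TZVP on geometries from B3LYP-D3(BJ)/def2-SVP in the gas phase and every barrier as measured from the separated molecules. From the methoxy member to the methoxymethyl member the barrier in electronic energy above the separated molecules at ωB97M-V/def2-TZVP//B3LYP-D3(BJ)/def2-SVP in the gas phase goes down by 4.3 kcal/mol, from 16.6 kcal/mol to 12.3 kcal/mol. Set beside that pair of barriers, the barrier in electronic energy above the separated molecules at B3LYP-D3(BJ)/def2-SVP in the gas phase for the methoxymethyl member, 8.5 kcal/mol, is lower than that for the methoxy member, 11.2 kcal/mol.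

Next, the transition states; charges are IAO charges and bond orders are Wiberg bond orders in the IAO basis, at B3LYP-D3(BJ)/def2-SVP. The transition state is early in both members.

The group stands on C3. The bond to ask about is C9-C3, then S2-C4: how far has each come, and what charge sits on C9 and S2, the atoms that the partner brings? The two members are about the same in the share of its change in bond order that C9-C3 has made, the share of its change in bond order that S2-C4 has made, the charge on C9 and the charge on S2, all at the transition state. Setting the two new bonds against each other, at the transition state of the methoxymethyl member, S2-C4 and C9-C3 are about equally far along.

And C3 itself, the atom with the group? The charge on C3 at the transition state of the methoxy member, 0.18 e, is more positive than that at the transition state of the methoxymethyl member, -0.03 e. At C4, the other carbon of the old double bond, the charge on C4 at the transition state of the methoxy member, -0.35 e, is more negative than that at the transition state of the methoxymethyl member, -0.29 e.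

Where does the step end? The reaction energy in electronic energy between the separate, relaxed molecules of the two sides at ωB97M-V/def2-TZVP//B3LYP-D3(BJ)/def2-SVP in the gas phase for the methoxy member, -45.3 kcal/mol, is higher than that for the methoxymethyl member, -48.7 kcal/mol.

Does the charge on C4 at the transition state go along with the barrier in this pair?

In this pair the lower barrier in electronic energy above the separated molecules at ωB97M-V/def2-TZVP//B3LYP-D3(BJ)/def2-SVP in the gas phase goes with the less negative charge on C4 at the transition state.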